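Student: How high is the barrier when the methoxy group and the ring bond trade places in `C[O:8][CH:1](N)C1[CH2:2][C:9]1(C)C`, and what does the saddle point look like?

Tutor: Let us take it as somebody would who has only the drawings. The forecaster reasoned that the methoxy oxygen would pull away from C1 with its electron pair. It reasoned that the positive centre left behind would be steadied by the lone pair of the neighbouring amino group. The forecaster pictured the ring bond shifting its electrons toward C1, and it thought that positive charge would gather on C9. To the forecaster, the two methyl groups on C9 should carry that charge well, and the oxygen would then close on C9. The forecaster concluded that support for the charge at both ends should keep the barrier from being extreme for a rearrangement of four bonds. It judged the two sides to be alike in their bonding, so it expected a transition state of central character. The forecaster expected both breaking bonds to be stretched beyond their normal lengths and not severed.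

Now the structures themselves. The labelled reaction is `C[O:8][CH:1](N)C1[CH2:2][C:9]1(C)C>>C[O:8][C:9](C)(C)C1[CH:1](N)[CH2:2]1`. In the reactant, C1 stands outside the three-membered ring and bears the methoxy oxygen O8 and the amino group, while C9 is a ring atom with two methyl groups. In the product `C[O:8][C:9](C)(C)C1[CH2:2][CH:1]1N` the roles are exchanged: C1 is a ring atom, and C9 stands outside the ring and bears O8. Between the two pictures C1-C2 forms, C9-O8 forms, C9-C2 breaks and C1-O8 breaks. The four reacting atoms form a ring of four at the saddle point.

What does that ring of four look like? The calculation gives 2.52 Å for C1-C2 and 2.00 Å for C9-O8 and 2.36 Å for C9-C2 and 2.10 Å for C1-O8 at the transition state. To ask how much bonding those distances hold, one convention is needed: the bond orders are of Wiberg's kind, in the IAO basis and the charges are IAO charges, at B3LYP-D3(BJ)/def2-SVP on the data set's geometries. With it, the calculation finds a bond order of 0.34 for C9-C2 at the transition state and a bond order of 0.31 for C1-O8. On the two forming bonds: the bond order of C9-O8 at the transition state, 0.39, is larger than that of C1-C2, 0.19. On the average over the whole set: the four forming and breaking bonds have made 48% of their change in bond order on average at the transition state. The charges found there are -0.59 e on C2, 0.21 e on C9 and -0.52 e on O8.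

Next the energies, and a word on how they are counted: barriers are counted from the reactant as the data set optimised it on its own; unless something else is named they are given in electronic energy, in the gas phase, at B3LYP-D3/TZVP. The RGD1 data set gives the energies, at B3LYP-D3/TZVP; ours, on the set's geometries, are the bond orders and charges, at B3LYP-D3(BJ)/def2-SVP; the set assigned the saddle point to this reaction with a trained classifier, and it reports no path followed from it at a DFT level. For the forward direction the calculation gives a barrier in electronic energy at B3LYP-D3/TZVP in the gas phase (above the reactant as the data set optimised it on its own) that comes to 84.8 kcal/mol. Between the two sides it gives a reaction energy of 6.3 kcal/mol in electronic energy at B3LYP-D3/TZVP in the gas phase (between the molecules of the two sides, each as the data set optimised it on its own). For the way back it gives a reverse barrier of 78.5 kcal/mol in electronic energy at B3LYP-D3/TZVP in the gas phase (above the product as the data set optimised it on its own).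

That leaves the verdicts, item by item. On the height: the blind forecast of 36.0 kcal/mol for the barrier in electronic energy at B3LYP-D3/TZVP in the gas phase (above the reactant as the data set optimised it on its own) was 48.8 kcal/mol too low. On the character of the saddle point: the blind forecast that the transition state would be central holds: this is a central transition state. On the ring bond: the blind forecast of 2.05 Å for C9-C2 at the transition state was 0.31 Å too short. On the bond from carbon to oxygen: the forecast of 2.15 Å for C1-O8 was 0.05 Å too long, which counts as a hit.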